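How high is the barrier when the saturated ring on this sugar moves? Here is the molecule, `[C@@H]1(O[C@@H]([C@H]([C@@H]([C@H]1NC(Nc1ccccc1)=O)O)O)CO)[S:3][CH:4]1[CH2:2][CH2:6][CH2:7][CH2:5][CH2:1]1`, and it reads easily. A sugar ring with a ring oxygen carries hydroxyl groups, a hydroxymethyl group and, on the carbon beside the sulfur-bearing carbon, a urea capped with a phenyl ring. Sulfur S3 links that sugar to C4 of a saturated carbocycle, and the moving part is that ring, C4-C2-C6-C7-C5-C1. The step is a cyclohexane ring leaving its chair. A chair lies at the start and a twist-boat at the end. In the chair, S3 on C4 is axial. A neural network potential named OrbMol v2 yielded both geometries and energies.

The forecaster reasoned from the drawing alone. With S3 the sole substituent on the ring, the motion looked much like that of the parent carbocycle, where leaving the chair meant passing a half-chair-like saddle that pushed several carbon-carbon bonds toward eclipsing and opened some ring angles. That torsional and angle cost was taken to dominate the barrier. The forecaster then treated the start as the less favourable chair, with the long carbon-sulfur bond keeping contacts with the axial hydrogens on C6 and C5 mild but real, and judged that the sugar beyond sulfur could turn away. Leaving the chair relieved that crowding, the forecaster thought, which placed both the saddle and the twist-boat a little lower above the start than in the bare ring. The twist-boat kept partial eclipsing, yet S3 could take a pseudo-equatorial-like position there, which helped. The sugar and its urea arm were read as spectators, and the forecaster committed to a barrier and an endpoint each just below the bare-ring figures.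

Barriers start from the starting form, as gas-phase electronic energy. The ring makes a climb of 11.5 kcal/mol to the saddle point. The path began from a single initial conformer. For the barrier the forecast came to 9.8 kcal/mol, 1.7 kcal/mol too low. The end lies 5.4 kcal/mol above the start. On the end minus the start the forecaster gave 4.8 kcal/mol, which is 0.6 kcal/mol too low. The profile also gives 6.1 kcal/mol for the reverse step. At the top of the barrier the ring's puckering amplitude comes to 0.58 Å; it is 0.56 Å in the chair and 0.79 Å in the twist-boat. The potential imitates ωB97M-V/def2-TZVPD. Whether this chair is the lower of the two was not computed. Other ways out of this chair, and the other chair, were not computed.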